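In the reaction `[CH2:5]=[NH+:4][CH2-:9].CCC/[CH:1]=[CH:3]\C>>CCC[C@@H:1]1[CH2:9][NH:4][CH2:5][C@@H:3]1C`, the alkene carbon C1 carries a propyl group and C3 a methyl group. No substituent stands on C5 or C9, the two methylene ends of the three-atom unit. Between them lies N4, which bears one hydrogen and the formal positive charge, while C9 bears the formal negative charge. Two bonds form, C5-C3 and C9-C1, and these close a five-membered ring of C1, C9, N4, C5 and C3. C5-N4 and C3-C1 each drop to a single bond. As drawn, from left to right, this step is a 1,3-dipolar cycloaddition of an azomethine ylide to an alkene.

The forecaster reasoned that an ylide with two unsubstituted ends should be unusually reactive. One would expect the alkyl groups on the alkene to push the barrier up a little. The forecaster judged that the barrier should stay low all the same. The forecaster reasoned that two new carbon-carbon sigma bonds would be won at the cost of one pi bond and the pi system of the ylide. It expected a strongly exothermic step. The cis methyl and propyl groups were thought to trim the energy released slightly through eclipsing in the product.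

Unless something else is named, an energy here is an electronic energy at ωB97M-V/def2-TZVP on geometries from B3LYP-D3(BJ)/def2-SVP in the gas phase and a barrier is counted from the separated molecules. The endo transition state, whose reacting atoms form a ring of five, carries a 3.2 kcal/mol barrier above the separated molecules, in electronic energy at ωB97M-V/def2-TZVP//B3LYP-D3(BJ)/def2-SVP in the gas phase. The blind forecast of 8.0 kcal/mol for the barrier in electronic energy above the separated molecules at ωB97M-V/def2-TZVP//B3LYP-D3(BJ)/def2-SVP in the gas phase was 4.8 kcal/mol too high.

Zero-point vibration enters next, with a 5.0 kcal/mol barrier above the separated molecules, in electronic energy with zero-point energy at ωB97M-V/def2-TZVP//B3LYP-D3(BJ)/def2-SVP in the gas phase. The enthalpy of activation is the heat content of the transition state minus that of the reactants, with zero-point and thermal vibrational energy included. This quantity stands at a 4.2 kcal/mol barrier above the separated molecules, in enthalpy at ωB97M-V/def2-TZVP//B3LYP-D3(BJ)/def2-SVP in the gas phase. The harmonic treatment of free energy brings a 17.2 kcal/mol barrier above the separated molecules, in free energy (harmonic, 1 atm) at ωB97M-V/def2-TZVP//B3LYP-D3(BJ)/def2-SVP in the gas phase. Treating the low modes after Grimme brings a 17.3 kcal/mol barrier above the separated molecules, in free energy (low modes after Grimme, 1 atm) at ωB97M-V/def2-TZVP//B3LYP-D3(BJ)/def2-SVP in the gas phase. A change of standard state leads to a 15.3 kcal/mol barrier above the separated molecules, in free energy (harmonic, 1 M) at ωB97M-V/def2-TZVP//B3LYP-D3(BJ)/def2-SVP in the gas phase. With the low modes after Grimme, the same change leads to a 15.4 kcal/mol barrier above the separated molecules, in free energy (low modes after Grimme, 1 M) at ωB97M-V/def2-TZVP//B3LYP-D3(BJ)/def2-SVP in the gas phase.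

Up to here every barrier has been counted from the separated molecules. The reactant end of the path is a complex of the two partners. This second zero carries a 5.5 kcal/mol barrier above the complex of the two partners, in electronic energy at ωB97M-V/def2-TZVP//B3LYP-D3(BJ)/def2-SVP in the gas phase. Its counterpart with the low modes after Grimme is a 9.1 kcal/mol barrier above the complex of the two partners, in free energy (low modes after Grimme, 1 atm) at ωB97M-V/def2-TZVP//B3LYP-D3(BJ)/def2-SVP in the gas phase. Counted from the complex of the two partners the barrier in electronic energy at B3LYP-D3(BJ)/def2-SVP in the gas phase is 3.3 kcal/mol higher than counted from the separated molecules. One caution: in a basis of this size each partner borrows the other's basis functions once the two are close, which lowers the complex and the transition state by a few kcal/mol against the separated molecules (basis-set superposition).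

The step leads to `CCC[C@@H]1CNC[C@@H]1C`. The path spans a reaction energy of -69.4 kcal/mol between the minima at the two ends of the path, in electronic energy at ωB97M-V/def2-TZVP//B3LYP-D3(BJ)/def2-SVP in the gas phase. The same two minima show a reaction energy of -60.9 kcal/mol between the minima at the two ends of the path, in electronic energy at B3LYP-D3(BJ)/def2-SVP in the gas phase. The two sides show a reaction energy of -71.7 kcal/mol between the separate, relaxed molecules of the two sides, in electronic energy at ωB97M-V/def2-TZVP//B3LYP-D3(BJ)/def2-SVP in the gas phase. The blind forecast of -60.0 kcal/mol for the reaction energy in electronic energy between the separate, relaxed molecules of the two sides at ωB97M-V/def2-TZVP//B3LYP-D3(BJ)/def2-SVP in the gas phase was 11.7 kcal/mol too high.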